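`C[Si](C)(C)C[C:7]1=[CH:9][C@:3]2(C)[N:11]=[N:8][C@H:2]1[N:5]=[N:1]2`

C3 carries a methyl group and C2 a hydrogen; next to C2 stands C7 with a trimethylsilylmethyl group, and next to C3 stands C9 with a hydrogen: `C[Si](C)(C)C[C:7]1=[CH:9][C@:3]2(C)[N:11]=[N:8][C@H:2]1[N:5]=[N:1]2>>C[Si](C)(C)C[c:7]1[cH:2][n:8][n:11][c:3](C)[cH:9]1.[N:5]#[N:1]`. The step drawn here, read from left to right, is a retro-Diels-Alder loss of dinitrogen from the bicyclic adduct of an azine and an alkyne. In the adduct, C2 and C3 are the bridgeheads, joined by three bridges of two atoms each. One bridge is the double-bonded pair N5 and N1, with N5 on C2 and N1 on C3. Another is the double-bonded pair N8 and N11, with N8 on C2 and N11 on C3. The third is the double-bonded pair C7 and C9, with C7 on C2 and C9 on C3. The product side holds two molecules. One is dinitrogen, where N1-N5 is now a triple bond. The other is a six-membered ring with two adjacent nitrogens, running C2, N8, N11, C3, C9, C7. The bonds C3-N1 and N5-C2 break, and no new link appears between atoms that were apart. C3-N11, C3-C9, C2-N8 and C2-C7, single bonds in the adduct, gain double-bond character in the product ring, where N8-N11 and C9-C7 are no longer plain double bonds. The comparison is of electronic energies in the gas phase; reaction energies are differences between the separate, relaxed molecules of the two sides; both levels are run on one set of geometries, from B3LYP-D3(BJ)/def2-SVP. At B3LYP-D3(BJ)/def2-SVP this step's reaction energy is -58.9 kcal/mol; at B3LYP-D3(BJ)/def2-TZVP it is -63.8 kcal/mol, a shift of -4.9 kcal/mol. Within the class, over 44 counted steps, the median shift is -4.2 kcal/mol, with eight of ten between -4.5 kcal/mol and -4.0 kcal/mol; this step, one of those counted, lies under that span. Given a further step of the class, the class's rule gives its reaction energy at B3LYP-D3(BJ)/def2-TZVP as the one at B3LYP-D3(BJ)/def2-SVP less 4.2 kcal/mol, give or take 0.3 kcal/mol, as far as that span reaches from the median; the margin tells how well the one level can stand in for the other in this class, not how accurate either is. On this step: -58.9 kcal/mol less 4.2 kcal/mol gives -63.1 kcal/mol, where B3LYP-D3(BJ)/def2-TZVP gives -63.8 kcal/mol; 0.7 kcal/mol apart, outside the margin.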